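In `C=C[N:5]=[N+:3]=[N-:7].CC(=O)N(C)C[C:1]#[CH:4]>>C=C[n:5]1[n:3][n:7][c:1](CN(C)C(C)=O)[cH:4]1`, a vinyl group sits on N5 of the azide, N3 is the central nitrogen and N7 is the free terminal nitrogen. On the alkyne, C4 bears a hydrogen, and C1 bears a methylene group that joins the triple bond to the nitrogen of an amide. As drawn, from left to right, this step is a 1,3-dipolar cycloaddition of an azide to an alkyne. The bonds N5-C4 and N7-C1 form in the same step. The drawn product `C=Cn1cc(CN(C)C(C)=O)nn1` contains a five-membered ring.

From the structures one would expect conjugation of the azide with the vinyl group to stabilise the reactant a little and add a small amount to the barrier. The forecaster reasoned that the methylene would insulate the amide from the triple bond. The forecaster judged the step unactivated, and it expected the barrier to come from the distortion needed to bend azide and alkyne into the ring. The forecaster reasoned that trading two pi bonds for two sigma bonds should release energy, and it expected the product ring to add further stabilisation.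

What follows is electronic energy at ωB97M-V/def2-TZVP on geometries from B3LYP-D3(BJ)/def2-SVP in the gas phase, with each barrier counted from the separated molecules, wherever nothing else is named. The calculation finds a barrier that comes to 19.0 kcal/mol in electronic energy above the separated molecules at ωB97M-V/def2-TZVP//B3LYP-D3(BJ)/def2-SVP in the gas phase. The blind forecast of 25.0 kcal/mol for the barrier in electronic energy above the separated molecules at ωB97M-V/def2-TZVP//B3LYP-D3(BJ)/def2-SVP in the gas phase came out 6.0 kcal/mol too high.

Zero-point energy comes next, with a barrier that comes to 19.6 kcal/mol in electronic energy with zero-point energy above the separated molecules at ωB97M-V/def2-TZVP//B3LYP-D3(BJ)/def2-SVP in the gas phase. Enthalpy brings a barrier that comes to 19.3 kcal/mol in enthalpy above the separated molecules at ωB97M-V/def2-TZVP//B3LYP-D3(BJ)/def2-SVP in the gas phase. Free energy arrives at a barrier that comes to 30.7 kcal/mol in free energy (harmonic, 1 atm) above the separated molecules at ωB97M-V/def2-TZVP//B3LYP-D3(BJ)/def2-SVP in the gas phase. The treatment of low modes after Grimme gives each vibration an entropy between that of a harmonic oscillator and that of a free rotor, closer to the rotor the softer the vibration, while zero-point energy and enthalpy stay harmonic. That treatment yields a barrier that comes to 32.2 kcal/mol in free energy (low modes after Grimme, 1 atm) above the separated molecules at ωB97M-V/def2-TZVP//B3LYP-D3(BJ)/def2-SVP in the gas phase. A change of standard state gives a barrier that comes to 28.8 kcal/mol in free energy (harmonic, 1 M) above the separated molecules at ωB97M-V/def2-TZVP//B3LYP-D3(BJ)/def2-SVP in the gas phase. The same change with the Grimme treatment gives a barrier that comes to 30.3 kcal/mol in free energy (low modes after Grimme, 1 M) above the separated molecules at ωB97M-V/def2-TZVP//B3LYP-D3(BJ)/def2-SVP in the gas phase.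

The structures stay fixed while the method changes. Level after level on the same structures (the saddle point and the minima on both sides, from B3LYP-D3(BJ)/def2-SVP), the barrier in electronic energy above the separated molecules in the gas phase reads 12.7 kcal/mol at B3LYP-D3(BJ)/def2-SVP, 16.6 kcal/mol at B3LYP/6-31G(d), 16.3 kcal/mol at B3LYP-D3(BJ)/def2-TZVP, 12.5 kcal/mol at PBE0-D3(BJ)/def2-SVP and 19.0 kcal/mol at ωB97M-V/def2-TZVP. Three of these readings can be set against the level of the geometry. Set against B3LYP-D3(BJ)/def2-SVP, B3LYP/6-31G(d)//B3LYP-D3(BJ)/def2-SVP raises the barrier, counted from the separated molecules, by 3.9 kcal/mol; both barriers are in electronic energy in the gas phase. Likewise, set against B3LYP-D3(BJ)/def2-SVP, B3LYP-D3(BJ)/def2-TZVP//B3LYP-D3(BJ)/def2-SVP raises the barrier, counted from the separated molecules, by 3.6 kcal/mol; both barriers are in electronic energy in the gas phase. For the third, set against B3LYP-D3(BJ)/def2-SVP, PBE0-D3(BJ)/def2-SVP//B3LYP-D3(BJ)/def2-SVP moves the barrier, counted from the separated molecules, by 0.2 kcal/mol: the two values count as about the same; both barriers are in electronic energy in the gas phase.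

What remains is where the step leads. The step ends with a reaction energy that comes to -76.5 kcal/mol in electronic energy between the separate, relaxed molecules of the two sides at ωB97M-V/def2-TZVP//B3LYP-D3(BJ)/def2-SVP in the gas phase. The blind forecast of -60.0 kcal/mol for the reaction energy in electronic energy between the separate, relaxed molecules of the two sides at ωB97M-V/def2-TZVP//B3LYP-D3(BJ)/def2-SVP in the gas phase came out 16.5 kcal/mol too high. The path closes with a reaction energy that comes to -70.2 kcal/mol in electronic energy between the minima at the two ends of the path at ωB97M-V/def2-TZVP//B3LYP-D3(BJ)/def2-SVP in the gas phase. The calculation also contains a reaction energy that comes to -68.1 kcal/mol in electronic energy between the minima at the two ends of the path at B3LYP-D3(BJ)/def2-SVP in the gas phase.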